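Notes to self on `[CH2:7]=[CH:1][CH:3]=[CH2:2].O=C1C=C(F)C(=O)[CH:6]=[CH:4]1>>O=C1C=C(F)C(=O)[C@H:6]2[CH2:2][CH:3]=[CH:1][CH2:7][C@@H:4]12`. Start from the drawing. The diene `[CH2:7]=[CH:1][CH:3]=[CH2:2]` has two methylene ends, C7 and C2, and carries only hydrogens. The partner `O=C1[CH:4]=[CH:6]C(=O)C(F)=C1` is a six-membered ring with two carbonyl groups and two ring double bonds. One of these bears the fluorine. The other is C4-C6, and each of its carbons sits next to a carbonyl carbon. C7-C4 forms and C2-C6 forms, so a new six-membered carbocycle is fused onto the old one. C7-C1 drops to a single bond, C3-C2 drops to a single bond, C4-C6 drops to a single bond, and C1-C3 rises to a double bond. The fluorinated double bond stays as drawn. At the saddle point the reacting atoms form a ring of six, in the endo shape.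

How high is the barrier, and how does the answer depend on which quantity is quoted? Convention for these notes: energies are given in electronic energy at ωB97M-V/def2-TZVP//B3LYP-D3(BJ)/def2-SVP in the gas phase, unless something else is named, and a barrier is counted from the separated molecules.

For the bare climb the calculation finds a 12.6 kcal/mol barrier in electronic energy above the separated molecules at ωB97M-V/def2-TZVP//B3LYP-D3(BJ)/def2-SVP in the gas phase.

Now the kind of energy. Zero-point energy is the vibrational energy a molecule keeps even in its lowest vibrational state. With it included comes a 14.6 kcal/mol barrier in electronic energy with zero-point energy above the separated molecules at ωB97M-V/def2-TZVP//B3LYP-D3(BJ)/def2-SVP in the gas phase. The next kind is a 13.7 kcal/mol barrier in enthalpy above the separated molecules at ωB97M-V/def2-TZVP//B3LYP-D3(BJ)/def2-SVP in the gas phase. After that the computed value is a 27.6 kcal/mol barrier in free energy (harmonic, 1 atm) above the separated molecules at ωB97M-V/def2-TZVP//B3LYP-D3(BJ)/def2-SVP in the gas phase. As a shift, going from electronic energy to free energy (harmonic, 1 atm) at B3LYP-D3(BJ)/def2-SVP in the gas phase raises the barrier, counted from the separated molecules, by 15.0 kcal/mol. Treating the low modes differently gives a 28.0 kcal/mol barrier in free energy (low modes after Grimme, 1 atm) above the separated molecules at ωB97M-V/def2-TZVP//B3LYP-D3(BJ)/def2-SVP in the gas phase. Changing the standard state as well leads to a 26.1 kcal/mol barrier in free energy (low modes after Grimme, 1 M) above the separated molecules at ωB97M-V/def2-TZVP//B3LYP-D3(BJ)/def2-SVP in the gas phase.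

What do other levels make of the same geometries? Side by side, with the saddle point and the minima on both sides kept as optimised at B3LYP-D3(BJ)/def2-SVP, the barrier in electronic energy above the separated molecules in the gas phase comes to 6.2 kcal/mol at B3LYP-D3(BJ)/def2-SVP, 9.8 kcal/mol at B3LYP-D3(BJ)/def2-TZVP, 11.6 kcal/mol at M06-2X/def2-TZVP, 13.9 kcal/mol at ωB97X-D/def2-TZVP and 12.6 kcal/mol at ωB97M-V/def2-TZVP. Against the geometry's own level, in electronic energy in the gas phase, the change from B3LYP-D3(BJ)/def2-SVP to B3LYP-D3(BJ)/def2-TZVP//B3LYP-D3(BJ)/def2-SVP raises the barrier, counted from the separated molecules, by 3.6 kcal/mol. Likewise, in electronic energy in the gas phase, the change from B3LYP-D3(BJ)/def2-SVP to M06-2X/def2-TZVP//B3LYP-D3(BJ)/def2-SVP raises the barrier, counted from the separated molecules, by 5.4 kcal/mol. And in electronic energy in the gas phase, the change from B3LYP-D3(BJ)/def2-SVP to ωB97X-D/def2-TZVP//B3LYP-D3(BJ)/def2-SVP raises the barrier, counted from the separated molecules, by 7.6 kcal/mol.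

Solvent models to finish. For acetonitrile, going from the gas phase to a conductor-like polarizable continuum model of acetonitrile at B3LYP-D3(BJ)/def2-SVP, in electronic energy, lowers the barrier, counted from the separated molecules, by 1.4 kcal/mol. In the other model of it, going from the gas phase to the SMD (solvation model based on density) continuum model of acetonitrile at B3LYP-D3(BJ)/def2-SVP, in electronic energy, lowers the barrier, counted from the separated molecules, by 1.1 kcal/mol. For toluene, going from the gas phase to a conductor-like polarizable continuum model of toluene at B3LYP-D3(BJ)/def2-SVP, in electronic energy, moves the barrier, counted from the separated molecules, by 0.7 kcal/mol, which counts as about the same. Finally, going from the gas phase to the SMD (solvation model based on density) continuum model of toluene at B3LYP-D3(BJ)/def2-SVP, in electronic energy, moves the barrier, counted from the separated molecules, by 0.0 kcal/mol, which counts as about the same.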